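`COc1ccc([N+:5]([BH3-:7])=[CH2:6])cc1>>COc1ccc([N:5]([BH2:7])[CH3:6])cc1`

`Fc1cc(F)cc([N+:5]([BH3-:7])=[CH2:6])c1>>Fc1cc(F)cc([N:5]([BH2:7])[CH3:6])c1`

Each of the two reactions drawn here, read from left to right, is a hydride shift from boron to carbon in the Lewis adduct of a borane and an imine.

The reacting core stays the same in the 4-methoxyphenyl member and the 3,5-difluorophenyl member. B7 is a boron atom carrying three hydrogens, H7 among them, and it is bound to N5, the nitrogen of an imine whose carbon C6 is a methylene end. As drawn, N5 bears a formal positive charge and B7 a formal negative charge. In each reaction H7 passes from B7 to C6: the H7-C6 bond forms, the B7-H7 bond breaks, and C6-N5 drops to a single bond in the same step. The one group that is changed is the aryl group on N5. It sits directly on an atom that loses a bond, and that atom stands next to both B7 and C6. In the 4-methoxyphenyl member, the ring has a methoxy group on the carbon opposite the one attached to N5. In the 3,5-difluorophenyl member, fluorine atoms stand on the two ring carbons meta to N5. The products are neutral aminoboranes: N5 carries the aryl group, the methyl group that C6 has become, and B7, which now has two hydrogens.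

For either member a barrier is the height above the reactant at its lowest located minimum; one set of geometries, from the gas phase, serves both media; a gap is called only where it is larger than 1.0 kcal/mol; the kind of energy and the level stay the same throughout: electronic energy, at B3LYP-D3(BJ)/def2-SVP. The 4-methoxyphenyl member comes to a barrier of 28.0 kcal/mol in the gas phase, the 3,5-difluorophenyl member to one of 25.6 kcal/mol; the 3,5-difluorophenyl member's is the lower by 2.4 kcal/mol. For the 4-methoxyphenyl member the barrier in a conductor-like polarizable continuum model of toluene is 29.6 kcal/mol, for the 3,5-difluorophenyl member it is 27.2 kcal/mol: the two lie 2.4 kcal/mol apart, and the 3,5-difluorophenyl member has the lower barrier. Between the gas phase and the conductor-like model of toluene the two barriers move by +1.6 kcal/mol (the 4-methoxyphenyl member) and +1.6 kcal/mol (the 3,5-difluorophenyl member); the gap, the 3,5-difluorophenyl member's barrier less the 4-methoxyphenyl member's, stays at -2.4 kcal/mol: unchanged to the tenth. Taking the counted pairs of the class together, 115 pairs of 80 reactions, the sizes of the moves have these medians: 1.4 kcal/mol for a barrier, 0.3 kcal/mol for a gap; for eight of ten gaps the move is 0.6 kcal/mol or less; 75 of the pairs have a gap that is called in the gas phase: in the conductor-like model of toluene the order is kept in 71 of these, turned round in none and too close to call in 4; this pair is one of those counted. With a further pair of the class in view, take the gap in the gas phase as the estimate of the gap in the conductor-like model of toluene, usually to within 0.6 kcal/mol; against a gap's 0.3 kcal/mol, a barrier's own median move is 1.4 kcal/mol: twice as much or more; the 0.6 kcal/mol comes from the spread of the gaps' moves and says nothing of the error of the continuum model. The gap of this pair moves by 0.0 kcal/mol, which lies within the 0.6 kcal/mol that covers eight cases of ten; and the order stands: the lower barrier is the 3,5-difluorophenyl member's in the gas phase and in the conductor-like model of toluene.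

How often such an estimate holds was counted on some computed cases of the class; for further cases it may hold less often.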